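Let us put the reaction on the board and read it from left to right: `c1c2cc([nH]c2ccc1OC)C(=O)N1CC(=O)N(Cc2ccccc2)[C@H](C1)C[N:2]1C[C@@H]2CCCC[C@@H]2C1.CNC(=O)[CH2:4][Cl:5]>>CNC(=O)[CH2:4][N@@+:2]1(C[C@H]2CN(C(=O)c3cc4cc(OC)ccc4[nH]3)CC(=O)N2Cc2ccccc2)C[C@H]2CCCC[C@H]2C1.[Cl-:5]`.

We begin with the forecaster's opening thought: two neutral molecules should develop substantial charge separation here. The forecaster expected a late transition state. It reasoned that C4-Cl5 should stretch well beyond its normal length so that chloride could carry the negative charge. To the forecaster, the amide carbonyl next to C4 should lower the barrier by activating that carbon. The forecaster argued that the amide hydrogen of the chloroacetamide could also bond weakly to the departing chloride. It thought that the large, polarizable substrate might help in the same direction. The forecaster judged that the branched surroundings of N2 should keep the forming N2-C4 bond somewhat longer than for a small amine. It also reasoned that N2 should be fairly exposed and strongly nucleophilic. The forecaster assumed that an electronic barrier would be joined by a free-energy cost for bringing the two molecules together. The forecaster pictured N2-C4 as fairly advanced at the transition state, with C4-Cl5 stretched and the whole structure charge-separated.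

Now we read the board ourselves. The step is a substitution of halide by a tertiary amine. In the drawing, N2 is the ring nitrogen of the fused bicycle, bonded to three carbons, C4 is the methylene carbon beside the amide carbonyl of the chloroacetamide, and Cl5 is bonded to C4. Two bonds change: N2-C4 forms and C4-Cl5 breaks. In the product N2 is bonded to four carbons and Cl5 stands as chloride.

Before any height goes on the board, we fix what our numbers are. Energies and geometries come from a neural network potential named OrbMol v2. For everything below, the measure is gas-phase free energy (Grimme's treatment of low modes, at 298 K and 1 atm), from the isolated molecules, unless noted.

How large is the barrier? The calculation shows a 34.8 kcal/mol barrier. The blind forecast of 29.0 kcal/mol for the barrier proved 5.8 kcal/mol too low. One initial conformer stands behind the barrier.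

How far have the two bonds changed at the top? Bond orders (Wiberg) and charges were computed with GFN2-xTB. Here we read an N2-C4 bond order of 0.36 in the transition structure beside a C4-Cl5 bond order of 0.51. By these bond orders, the transition state lies earlier than the late one the forecaster expected.

For the new bond we write down N2-C4 at 1.50 Å in the path's last minimum and, next to it, N2-C4 at 2.03 Å at the transition state. The forecast of 2.03 Å for N2-C4 proved right to the printed digit.

On the bond to chlorine, we note a C4-Cl5 length of 1.79 Å at the path's start and then C4-Cl5 at 2.31 Å in the transition state. The guess of 2.38 Å for C4-Cl5 lay 0.07 Å too long. The potential mimics ωB97M-V with def2-TZVPD.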